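The ring of atoms in which the bonds change belongs to the step `N[C:7](=O)[O:3][CH2:1]O>>O[CH:1]=[O:3].N[CH:7]=O`: at the saddle point it has four members, C1, H1, C7 and O3. In this step a carbon-hydrogen bond forms, a carbon-hydrogen bond breaks, a carbon-oxygen bond breaks and a carbon-oxygen single bond becomes a double bond; the steps of its class, steps that start from one molecule, taken from two public data sets and computed anew, all share this pattern of bonds between the same elements. Of a structure only the changing bonds, and which of them have an atom in common, decide on membership; 9 non-hydrogen atoms is the largest member's size.

The reactant `N[C:7](=O)[O:3][CH2:1]O` is hydroxymethyl carbamate, one molecule in which O3 links two carbon atoms, C1 and C7. C7 is the carbonyl carbon of the carbamate: beyond O3 it bears an amino group and a doubly bonded oxygen. C1 is a methylene carbon: beyond O3 it bears a hydroxyl group and two hydrogens, and H1 is one of these two. H1 is the atom shared by the two carbon-hydrogen changes: the C1-H1 bond breaks and the C7-H1 bond forms. O3 is the atom shared by the two carbon-oxygen changes: the C7-O3 bond breaks and C1-O3 rises to a double bond. The one molecule becomes two. C1 now bears O3 as a carbonyl oxygen, beside its hydroxyl group and its remaining hydrogen, in formic acid `[O:3]=[CH:1]O`. C7 now bears the former H1 in place of O3, in formamide `NC=O`.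

In this class one molecule passes through the saddle point; its barriers here are measured from the minimum at the reactant end of the path, at B3LYP-D3(BJ)/def2-SVP, on that level's own geometries and harmonic frequencies, the gas ideal at 1 atm, 298.15 K. The Gibbs free energy of activation is the electronic barrier plus the changes in zero-point energy and thermal enthalpy, plus the entropy term, which is minus the temperature times the change in entropy. This step has an electronic barrier of 79.1 kcal/mol; in free energy it stands at 74.7 kcal/mol: a correction of -4.4 kcal/mol. Taken alone the entropy term amounts to -0.1 kcal/mol; with one molecule, translation is kept and rotation nearly so, and what changes is vibration. Among 63 steps of this class the correction runs from -5.7 kcal/mol to -2.8 kcal/mol in four cases of five, with -4.1 kcal/mol as its median; the step told here lies inside that range. For a further step of the class: its electronic barrier less 4.1 kcal/mol, margin 1.6 kcal/mol: enough in at least four of five counted steps. Tried on this step: 79.1 kcal/mol with 4.1 kcal/mol taken off comes to 75.0 kcal/mol; the calculation gives 74.7 kcal/mol: 0.3 kcal/mol off, inside the margin.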